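`CC(C)[C:1]#[N+:5][O-:7].C1CC1[C:2]#[CH:8]`

Start with the ring of five atoms in which the bonds change: C1, N5 and O7 from one molecule, C2 and C8 from the other. The reaction as drawn is `CC(C)[C:1]#[N+:5][O-:7].C1CC1[C:2]#[CH:8]>>CC(C)[c:1]1[n:5][o:7][cH:8][c:2]1C1CC1`. As drawn, from left to right, this step is a 1,3-dipolar cycloaddition of a nitrile oxide to an alkyne.

Take nothing on trust and read the labels. In `CC(C)[C:1]#[N+:5][O-:7]` the chain runs C1, N5, O7: C1 carries the isopropyl group and is triple-bonded to N5, N5 bears a formal positive charge, and O7 bears a formal negative charge. In `[CH:8]#[C:2]C1CC1` C2 carries the cyclopropyl ring and is triple-bonded to C8, and C8 bears a hydrogen. Two bonds form, C1-C2 and O7-C8. In the drawing of `CC(C)[c:1]1[n:5][o:7][cH:8][c:2]1C1CC1` those two bonds close the ring, and the formal charges on N5 and O7 are gone. Every atom of the two reactants stands in the one product. The isopropyl group stays on C1, the cyclopropyl ring stays on C2, and the hydrogen stays on C8. The drawing pairs C1 with C2 and O7 with C8, and the cyclopropyl ring ends up on the ring carbon next to C1.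

Every energy needs its convention named: unless something else is named, an energy here is an electronic energy at B3LYP-D3(BJ)/def2-SVP in the gas phase and a barrier is counted from the complex of the two partners. Every bond order needs its definition too: bond orders are Wiberg bond orders in the IAO basis.

Follow the path from the reactant end and keep to C1-C2 and O7-C8. How far apart do those atoms stand on the way up? 25% of the way along the stretch of the path in which the bonds change, the electronic energy at B3LYP-D3(BJ)/def2-SVP in the gas phase lies 17.7 kcal/mol above the complex of the two partners; C1-C2 measures 2.25 Å (bond order 0.25), O7-C8 measures 2.30 Å (0.21).

Where does the transition state lie? The transition state comes at 26% of the stretch of the path in which the bonds change. And how high does it stand? The calculation gives a 17.8 kcal/mol barrier above the complex of the two partners, in electronic energy at B3LYP-D3(BJ)/def2-SVP in the gas phase. Beside it stands a 20.5 kcal/mol barrier above the complex of the two partners, in electronic energy at ωB97M-V/def2-TZVP//B3LYP-D3(BJ)/def2-SVP in the gas phase. Early or late: by what measure, and with what result? Early or late is judged here by the bond orders: on average the two forming bonds have come 20% of their way at the transition state (early under 40%, late over 60%), which makes it early; the place on the way, in per cent of the stretch, is a second measure. Along the path the bonds change in one stage.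

Go on past the summit to C1 and C2, and to O7 and C8. What do they measure now? 77% of the way along the stretch of the path in which the bonds change, the electronic energy at B3LYP-D3(BJ)/def2-SVP in the gas phase lies 29.3 kcal/mol below the complex of the two partners; C1-C2 measures 1.63 Å (bond order 0.99), O7-C8 measures 1.75 Å (0.85). At 77% of that stretch the path is not yet at its end: the energy there lies 44.1 kcal/mol above the minimum at the product end of the path. The step comes with a reaction energy that comes to -73.4 kcal/mol between the minima at the two ends of the path, in electronic energy at B3LYP-D3(BJ)/def2-SVP in the gas phase.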